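How high is the barrier for this step, and how long are the changing bonds at its transition state?

Begin with the drawn structures: `c1(c(Cl)cc2n(c(nc2c1)[C@@H:2](C)N)Cc1cccc(F)c1)Cl.[O:5][N:9]1C(c2c(cccc2)C1=O)=O>>C(n1c([C:2](N)C)nc2cc(c(cc12)Cl)Cl)c1cc(F)ccc1.[N:9]1(C(c2c(C1=O)cccc2)=O)[OH:5]`. In the substrate on the left, C2 carries a methyl group, an amino group, H2 and a ring carbon that lies between two ring nitrogens. The phthalimide oxyl beside it has O5 on N9, and N9 sits between two carbonyl groups. On the right, the former H2 stands on O5, so H2-O5 forms and C2-H2 breaks. As drawn, the step is a hydrogen atom transfer to the phthalimide N-oxyl radical.

Let us first follow a forecast. The forecaster saw the drawings, the bonds that change, the method and the questions, but no number. The forecaster reasoned that C2 should be an unusually good donor site because it carries both the amino group and the ring. It thought that the carbon radical should be stabilised by the nitrogen lone pair and by the ring. The forecaster expected a weaker carbon-hydrogen bond than an ordinary benzylic one. It reasoned that the two carbonyl groups should make the oxyl radical electrophilic and reactive. The forecaster argued that a polar match should stabilise the transition state through partial charge transfer. It expected some cost from binding given up between the partners. It expected a little more cost from aligning C2-H2 with the lone pair and the ring. The forecaster thought that the lost stretching zero-point energy should lower the barrier, and that the tighter transition state should raise the free energy slightly. With these terms the forecaster guessed a value for the free energy barrier. It reasoned that an exothermic step should have a somewhat early transition state, with the hydrogen closer to C2 than to O5. The forecaster guessed a stretched C2-H2 and a value for H2-O5 in the middle range.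

Now to the calculation. Values are gas-phase free energy (Grimme's treatment of low modes, 298 K, 1 atm), measured from the partners' complex. The origin of both geometries and energies is the neural network potential OrbMol v2. The potential aims to copy ωB97M-V with def2-TZVPD. Each electronic energy carries a correction from a small network trained on related steps at the potential's target DFT level.

For the step as drawn, the calculation finds a 13.0 kcal/mol barrier. The blind guess of 9.0 kcal/mol for the barrier lies 4.0 kcal/mol under the calculated value. The two sides of the step differ by a reaction energy that comes to -5.5 kcal/mol, between the path's two minima, the products lying together as one complex. The start is one located arrangement of the partners, in one conformer, which need not be the lowest.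

Next, the geometry. The bond between O5 and its nitrogen shows N9-O5 at 1.25 Å in the path's first minimum, an N9-O5 distance of 1.32 Å at the saddle and an N9-O5 distance of 1.37 Å at the end of the path. The breaking bond has C2-H2 at 1.10 Å at the reactant end of the path and a C2-H2 distance of 1.25 Å at the saddle. The forecast of 1.25 Å for C2-H2 is exactly the calculated value. The forming bond has H2-O5 measuring 0.98 Å at the product end and an H2-O5 distance of 1.37 Å in the transition structure. The guess of 1.32 Å for H2-O5 is 0.05 Å shorter than the calculated value. Thermal terms were taken from the potential without the correction.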